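`CC[S:5][O:1][CH2:6][C:9]#[C:4]COC`

The question asks how high the barrier of one step comes out at several levels of theory on one set of optimised structures.

In the reactant, S5 carries an ethyl group and is bonded to O1. O1 stands on the methylene carbon C6, which is joined to the alkyne carbon C9, and the other alkyne carbon, C4, carries a methoxymethyl group. The step as drawn is `CC[S:5][O:1][CH2:6][C:9]#[C:4]COC>>CC[S@@:5](=[O:1])[C:4](COC)=[C:9]=[CH2:6]`. As drawn, from left to right, this step is a [2,3]-sigmatropic rearrangement of a propargylic sulfenate to an allenyl sulfoxide. Reading the two sides, C4-S5 forms and C6-O1 breaks. C9-C6 rises to a double bond, and O1-S5 rises to a double bond as well, while C4-C9 is drawn triple on the left and double on the right. At the saddle point, the reacting atoms form a ring of five atoms.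

The saddle point and the minima on both sides were optimised at B3LYP-D3(BJ)/def2-SVP, and every other level here is a single point on those geometries. How high does the saddle point stand at each level? And on which side of the step does the energy lie lower?

Here the level is B3LYP-D3(BJ)/def2-SVP in the gas phase, energies are told in electronic energy and a barrier is measured from the reactant at its lowest located minimum, save where something else is named. For the level of the geometries, the calculation finds a 20.1 kcal/mol barrier at B3LYP-D3(BJ)/def2-SVP in the gas phase, in electronic energy, above the reactant at its lowest located minimum. The first single point yields a 23.2 kcal/mol barrier at B3LYP/def2-SVP//B3LYP-D3(BJ)/def2-SVP in the gas phase, in electronic energy, above the reactant at its lowest located minimum. With another basis set comes a 21.6 kcal/mol barrier at B3LYP/6-31G(d)//B3LYP-D3(BJ)/def2-SVP in the gas phase, in electronic energy, above the reactant at its lowest located minimum. Another functional brings a 24.8 kcal/mol barrier at ωB97X-D/def2-SVP//B3LYP-D3(BJ)/def2-SVP in the gas phase, in electronic energy, above the reactant at its lowest located minimum. The last single point gives a 19.5 kcal/mol barrier at ωB97M-V/def2-TZVP//B3LYP-D3(BJ)/def2-SVP in the gas phase, in electronic energy, above the reactant at its lowest located minimum.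

Now the reaction energies, level by level in the same order. The step from reactant to product carries a 4.2 kcal/mol reaction energy at B3LYP-D3(BJ)/def2-SVP in the gas phase, in electronic energy, between the reactant and the product, each at its lowest located minimum. The first single point yields a 6.7 kcal/mol reaction energy at B3LYP/def2-SVP//B3LYP-D3(BJ)/def2-SVP in the gas phase, in electronic energy, between the reactant and the product, each at its lowest located minimum. Next comes a 4.0 kcal/mol reaction energy at B3LYP/6-31G(d)//B3LYP-D3(BJ)/def2-SVP in the gas phase, in electronic energy, between the reactant and the product, each at its lowest located minimum. After that stands a 6.5 kcal/mol reaction energy at ωB97X-D/def2-SVP//B3LYP-D3(BJ)/def2-SVP in the gas phase, in electronic energy, between the reactant and the product, each at its lowest located minimum. The last single point gives a -4.1 kcal/mol reaction energy at ωB97M-V/def2-TZVP//B3LYP-D3(BJ)/def2-SVP in the gas phase, in electronic energy, between the reactant and the product, each at its lowest located minimum.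

Now the shifts of the barrier against the level of the geometries, in the same order. At B3LYP-D3(BJ)/def2-SVP, in electronic energy, the D3(BJ) dispersion term lowers the barrier, counted from the reactant at its lowest located minimum, by 3.1 kcal/mol. Going from B3LYP-D3(BJ)/def2-SVP to B3LYP/6-31G(d)//B3LYP-D3(BJ)/def2-SVP, in electronic energy in the gas phase, raises the barrier, counted from the reactant at its lowest located minimum, by 1.5 kcal/mol. Going from B3LYP-D3(BJ)/def2-SVP to ωB97X-D/def2-SVP//B3LYP-D3(BJ)/def2-SVP, in electronic energy in the gas phase, raises the barrier, counted from the reactant at its lowest located minimum, by 4.7 kcal/mol. Going from B3LYP-D3(BJ)/def2-SVP to ωB97M-V/def2-TZVP//B3LYP-D3(BJ)/def2-SVP, in electronic energy in the gas phase, moves the barrier, counted from the reactant at its lowest located minimum, by 0.6 kcal/mol: the two values count as about the same.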